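Take the bonds to be made and broken straight from the labels of `[H]/[N:6]=[CH:1]/C=C.N[C:4](=[CH2:8])[CH3:9]>>C=C[CH:1]([NH2:6])[CH2:8][C:4](N)=[CH2:9]`. Its class: steps of two public data sets, computed anew, in which bonds between the same elements form, break and change their order in the same pattern. C8-C1 and H9-N6 have to be made, and C9-H9 has to be broken. Two bonds form and one breaks, and three more bonds change their order.

Both partners are small open chains, and no charge is drawn on any atom. One partner is an imine with a vinyl group on its carbon. N6 bears one hydrogen and a double bond to C1, and C1 bears one hydrogen and the vinyl group. The other partner is an enamine. Its C4 bears an amino group, a double bond to the methylene carbon C8 and a single bond to the methyl carbon C9. C8 bears two hydrogens and nothing else. H9 is one of the three hydrogens on C9.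

C8-C1 forms, joining the methylene end of the enamine to the imine carbon. C9-H9 breaks and H9-N6 forms, which takes H9 from the methyl carbon to the imine nitrogen. C4-C8 drops to a single bond, C9-C4 rises to a double bond, and C1-N6 drops to a single bond. The vinyl group on C1 and the amino group on C4 stand unchanged on both sides. At the saddle point the reacting atoms C1, N6, H9, C9, C4 and C8 form a ring of six atoms.

The product is one open chain whose new carbon-carbon bond is C8-C1. C1 now bears a primary amino group built on N6, and C4 is still an enamine carbon, now with its double bond to C9.

Geometries from B3LYP-D3(BJ)/def2-SVP; on them electronic energies in the gas phase, barriers from the separated molecules. From B3LYP/def2-SVP to B3LYP-D3(BJ)/def2-SVP this step's barrier goes from 27.5 kcal/mol to 19.2 kcal/mol: by -8.3 kcal/mol. Over 52 steps of the class, computed alike, that change has a median of -6.9 kcal/mol; its middle eight tenths run from -8.7 kcal/mol to -5.7 kcal/mol: this step lies inside that span. Add the class's median to a barrier at B3LYP/def2-SVP: in eight of ten or more of these steps the sum lay within 1.8 kcal/mol of the barrier at B3LYP-D3(BJ)/def2-SVP; on a next step of the class allow for as much. For this step too the sum came within the allowance: 20.6 kcal/mol, 1.4 kcal/mol from its barrier at B3LYP-D3(BJ)/def2-SVP; with nothing added the two barriers lie 8.3 kcal/mol apart; this step is one of the 52 steps counted.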